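`Clc1ccc([N:2]=[N+:9]=[N-:7])cc1.O=C[CH:4]=[CH2:8]>>O=C[C@H:4]1[N:7]=[N:9][N:2](c2ccc(Cl)cc2)[CH2:8]1`

`Clc1ccc([N:2]=[N+:9]=[N-:7])cc1.CO[CH:4]=[CH2:8]>>CO[C@H:4]1[N:7]=[N:9][N:2](c2ccc(Cl)cc2)[CH2:8]1`

Taken from left to right as drawn, the one reaction is a 1,3-dipolar cycloaddition of an azide to an alkene and so is the other.

Both reactions take the same azide as one partner: a chlorophenyl ring on N2, then N9 in the middle of the nitrogen chain, and N7 at its end. On the left-hand side the other partner is an alkene, with a double bond between C4 and C8, a methylene end. In the formyl member C4 bears a formyl group, joined through the group's carbon. In the methoxy member C4 bears a methoxy group, joined through the group's oxygen. That group is the one change from member to member.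

On the right-hand side of each reaction stands a single molecule, built on a five-membered ring of N2, N9, N7, C4 and C8. Every atom of the two partners is found in it. The right-hand side has two bonds that the left-hand side has not: N2-C8 and N7-C4. The double bond C8-C4 drops to a single bond. N2-N9 drops to a single bond too.

The changed group sits directly on C4 on both sides: on an alkene carbon at the left, and on a ring carbon bonded to N7 and C8 at the right. C4 is itself an atom whose bonds change.

For both members the reaction energy is taken between the separate, relaxed molecules of the two sides, right-hand side less left-hand side; reactants and products keep the structures optimised at B3LYP-D3(BJ)/def2-SVP, at whichever level their energy is computed; two reaction energies within 1.0 kcal/mol of each other are too close to call; otherwise the more negative one is named as the lower; the four reaction energies are electronic energies, computed for the gas phase.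

The reaction energies at B3LYP/def2-SVP are -19.6 kcal/mol (the formyl member) and -20.9 kcal/mol (the methoxy member); the two differ by 1.3 kcal/mol, with the methoxy member the lower.

At B3LYP-D3(BJ)/def2-SVP the reaction energy of the formyl member is -25.5 kcal/mol and that of the methoxy member -26.2 kcal/mol; neither is named as the lower, since 0.7 kcal/mol is too close to call.

The methoxy member's reaction energy less the formyl member's equals the energy of an exchange on paper, in which the methoxy member's reaction runs forwards and the formyl member's backwards.

The shifts from B3LYP/def2-SVP to B3LYP-D3(BJ)/def2-SVP are -5.9 kcal/mol (the formyl member) and -5.3 kcal/mol (the methoxy member); the difference was -1.3 kcal/mol and becomes -0.7 kcal/mol: a change of 0.6 kcal/mol.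

In this class, where 490 pairs of 505 reactions are counted, the median sizes are 7.2 kcal/mol for the shift of a reaction energy and 0.7 kcal/mol for the change of a difference; in eight pairs out of ten the change stays at 1.2 kcal/mol or less; 353 pairs can be ranked at B3LYP/def2-SVP, and at B3LYP-D3(BJ)/def2-SVP the ranking is unchanged in 310, reversed in none and lost, as too close, in 43; that count includes this pair.

Looking ahead to the next pair of this class, the difference at B3LYP/def2-SVP serves as the estimate at B3LYP-D3(BJ)/def2-SVP, to within 1.2 kcal/mol eight times out of ten; in 310 of the 353 ranked pairs the lower member stays the same; for a single reaction energy the median shift is 7.2 kcal/mol, two times the difference's 0.7 kcal/mol or more; agreement between the two settings is counted; the accuracy of either level is a separate matter.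

Carried over unchanged, this pair's difference would be off by 0.6 kcal/mol, within the 1.2 kcal/mol allowed; at B3LYP/def2-SVP the lower reaction energy belongs to the methoxy member; at B3LYP-D3(BJ)/def2-SVP the call is too close.

How often such an estimate holds was counted on some computed cases of the class; for further cases it may hold less often.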